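`CC[C@@H:4]1[CH:5]=[CH:6][S:8]1`

How much of the S8-C4 bond is left when this ring stands at its saddle point? We have the step on the board: `CC[C@@H:4]1[CH:5]=[CH:6][S:8]1>>CC/[CH:4]=[CH:5]/[CH:6]=[S:8]`. As drawn, from left to right, this step is a four-electron ring opening of a 2H-thiete.

Let us read the drawing slowly. The reactant is a four-membered ring with one sulfur atom in it. We walk round it as C4, C5, C6 and S8. The ring double bond lies between C5 and C6, and an ethyl group sits on C4, the carbon that S8 has to let go. Comparing the two sides of the arrow, S8-C4 breaks. C5-C4 rises to a double bond, S8-C6 rises to a double bond, and C6-C5 drops to a single bond.

That leaves us a list of questions for the saddle point. How long has S8-C4 grown? How far has it come in bond order, and where do S8-C6, C5-C4 and C6-C5 stand at that moment? What happens to the charge on the two ends of the breaking bond? Where between ring and open chain does the saddle lie? How high is it, and where does the step end?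

We begin with the distance. The calculation has S8-C4 measuring 1.90 Å at the reactant end of the path, then S8-C4 measuring 2.49 Å at the transition state.

For the bonds, we fix our terms: bond orders are Wiberg bond orders in the IAO basis and charges are IAO charges. S8-C4 stands at 49% of its change in bond order at the transition state, with an S8-C4 bond order of 0.56. The same structure carries an S8-C6 bond order of 1.38, a C5-C4 bond order of 1.30 and a C6-C5 bond order of 1.58.

Now the sulfur end of the breaking bond. Here we find 0.07 e on S8 at the reactant end of the path and -0.10 e on S8 at the transition state. The carbon end has -0.13 e on C4 at the reactant end of the path and 0.00 e on C4 at the transition state.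

As for the position along the path, the saddle point is central, and the path runs in one stage.

We can turn to the energy. For this, here the level is B3LYP-D3(BJ)/def2-SVP in the gas phase, energies are told in electronic energy and a barrier is measured from the minimum at the reactant end of the path, save where something else is named. The climb comes out as a 21.3 kcal/mol barrier at B3LYP-D3(BJ)/def2-SVP in the gas phase, in electronic energy, above the minimum at the reactant end of the path. The step closes with a -8.0 kcal/mol reaction energy at B3LYP-D3(BJ)/def2-SVP in the gas phase, in electronic energy, between the minima at the two ends of the path.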